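What can be read off the drawing before any number is asked for? The reactant is `CC/[CH:8]=[CH:1]/COC/[CH:6]=[CH:5]/[CH:3]=[CH2:4]`. C8 carries an ethyl group and is doubly bonded to C1. C1 carries a methylene that leads to the ether oxygen, and a second methylene leads on from that oxygen to C6. C6 opens a conjugated chain that runs through C5 and C3 and ends in the unsubstituted methylene end C4. No other group sits on a reacting atom. The product is `CC[C@H:8]1[CH2:4][CH:3]=[CH:5][C@H:6]2COC[C@@H:1]21`. In it C4-C8 forms and C6-C1 forms, so two rings close: a six-membered carbon ring and a five-membered ring that holds the oxygen. C3-C5 rises to a double bond. C4-C3 drops to a single bond, C5-C6 drops to a single bond, and C8-C1 drops to a single bond. The transition state studied is the trans one.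

What would one guess from this alone? The forecaster reasoned that neither double-bond partner bears a group that would help the addition. It thought that the short chain would bring the barrier down somewhat, and it thought that closing the small ring in the trans sense would put something back on. The forecaster argued that the chain keeps C1 and C6 close from the outset, so it expected C6-C1 to change before C4-C8. The forecaster pictured both bonds closing in a single event with no intermediate. It reasoned that a step without strong polarisation should have its transition state midway between the two ends.

Before any of this can be tested, the meaning of the numbers has to be fixed. On energies: unless something else is named, an energy here is an electronic energy at B3LYP-D3(BJ)/def2-SVP in the gas phase, and a barrier is counted from the minimum at the reactant end of the path. On the rest: the charges are IAO charges and the bond orders are of Wiberg's kind, in the IAO basis.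

Where do the four carbon ends stand at the start of the stretch, and what does the molecule cost there? 4% into the stretch of the path in which the bonds change, the electronic energy at B3LYP-D3(BJ)/def2-SVP in the gas phase stands at 11.5 kcal/mol above the minimum at the reactant end of the path; C4-C8 is 2.80 Å long (bond order 0.06), C6-C1 is 2.56 Å long (0.07).

The next thing to know is the place of the summit and the state of the same two contacts on it. 45% into that stretch the energy stands at 19.8 kcal/mol; C4-C8 is 2.35 Å long (bond order 0.33), C6-C1 is 2.18 Å long (0.35). The transition state comes at 45% of the stretch of the path in which the bonds change. That bears on the position along the path: the blind forecast that the transition state would be central does not hold: judged by how far the bond changes have come, the transition state is early.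

Does either contact stand out at the summit? In the computed structure, at the transition state, C6-C1 and C4-C8 are about equally far along. A single point is thin evidence for a sequence, and the midpoints of both changes need looking at as well. C6-C1 reaches half of its change at 55% of the stretch of the path in which the bonds change, and C4-C8 reaches half of its change at 56% of that stretch. As for the sequence, the blind forecast that C6-C1 would change before C4-C8 along the path stays open: the calculation does not settle it. Then the number of stages: the forecast that the path would run in one stage holds: along the path the bonds change in one stage.

How high is the summit, then? The path itself shows a barrier in electronic energy above the minimum at the reactant end of the path at B3LYP-D3(BJ)/def2-SVP in the gas phase that comes to 19.8 kcal/mol. One functional is one opinion, and a second was asked on the same geometry; it returns a barrier in electronic energy above the minimum at the reactant end of the path at ωB97M-V/def2-TZVP//B3LYP-D3(BJ)/def2-SVP in the gas phase that comes to 24.3 kcal/mol. The blind forecast of 29.0 kcal/mol for the barrier in electronic energy above the minimum at the reactant end of the path at B3LYP-D3(BJ)/def2-SVP in the gas phase came out 9.2 kcal/mol too high.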